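A: Here is the step as drawn: `COC(=O)C[C:5]1=[CH:7][C@@H:4](C)[C:3](=[O:1])[CH2:2]1>>COC(=O)C[C:5](/[CH:7]=[CH:4]/C)=[CH2:2].[C-:3]#[O+:1]`. In the five-membered ring, C3 is the ketone carbon and O1 is its oxygen. C3 has two ring neighbours. One is C2, a methylene. The other is C4, which bears a methyl group and one hydrogen. Across the ring, C5 carries the side chain, a methylene that ends in the methyl ester group, and C5 is double-bonded to C7, which bears one hydrogen.

B: Which bonds must change to reach the right-hand side?

A: C4-C3 and C2-C3 break, and C3 leaves with O1 as carbon monoxide. C4-C7 rises to a double bond, C5-C2 rises to a double bond, C3-O1 rises to a triple bond, and C7-C5 drops to a single bond. The ring is gone on the right, C4 still carries its methyl group, and C5 still carries the side chain.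

A: As drawn, from left to right, this step is a cheletropic loss of carbon monoxide from a cyclic ketone to a diene.

B: Where do the structures for the energies come from?

A: The saddle point and the minima on both sides were optimised at B3LYP-D3(BJ)/def2-SVP. Every other level is a single point on those geometries.

B: Then two questions are open. How high is the barrier for losing both ring bonds to C3, and how far does that number differ from level to level?

A: Barriers are counted from the reactant at its lowest located minimum; unless something else is named they are given in electronic energy, in the gas phase, at B3LYP-D3(BJ)/def2-SVP. For this ring opening, the calculation has a barrier in electronic energy above the reactant at its lowest located minimum at B3LYP-D3(BJ)/def2-SVP in the gas phase that comes to 51.0 kcal/mol.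

B: Now the single points, one at a time.

A: The opening pair brings a barrier in electronic energy above the reactant at its lowest located minimum at B3LYP/6-31G(d)//B3LYP-D3(BJ)/def2-SVP in the gas phase that comes to 51.5 kcal/mol, and then a barrier in electronic energy above the reactant at its lowest located minimum at B3LYP-D3(BJ)/6-31G(d)//B3LYP-D3(BJ)/def2-SVP in the gas phase that comes to 49.1 kcal/mol.

B: And the remaining three?

A: Next comes a barrier in electronic energy above the reactant at its lowest located minimum at PBE0-D3(BJ)/def2-TZVP//B3LYP-D3(BJ)/def2-SVP in the gas phase that comes to 55.1 kcal/mol. After it stands a barrier in electronic energy above the reactant at its lowest located minimum at ωB97M-V/def2-TZVP//B3LYP-D3(BJ)/def2-SVP in the gas phase that comes to 54.4 kcal/mol. The last single point yields a barrier in electronic energy above the reactant at its lowest located minimum at ωB97X-D/6-311+G(d,p)//B3LYP-D3(BJ)/def2-SVP in the gas phase that comes to 56.9 kcal/mol.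

B: What of the two ends alone, the ring ketone against the open chain and carbon monoxide apart?

A: The step comes with a reaction energy of 28.1 kcal/mol in electronic energy between the separate, relaxed molecules of the two sides at B3LYP-D3(BJ)/def2-SVP in the gas phase. The single points, in the same order, give a reaction energy of 24.3 kcal/mol in electronic energy between the separate, relaxed molecules of the two sides at B3LYP/6-31G(d)//B3LYP-D3(BJ)/def2-SVP in the gas phase. Next is a reaction energy of 27.5 kcal/mol in electronic energy between the separate, relaxed molecules of the two sides at B3LYP-D3(BJ)/6-31G(d)//B3LYP-D3(BJ)/def2-SVP in the gas phase. Then comes a reaction energy of 33.0 kcal/mol in electronic energy between the separate, relaxed molecules of the two sides at PBE0-D3(BJ)/def2-TZVP//B3LYP-D3(BJ)/def2-SVP in the gas phase. After that stands a reaction energy of 23.9 kcal/mol in electronic energy between the separate, relaxed molecules of the two sides at ωB97M-V/def2-TZVP//B3LYP-D3(BJ)/def2-SVP in the gas phase. The series closes with a reaction energy of 27.8 kcal/mol in electronic energy between the separate, relaxed molecules of the two sides at ωB97X-D/6-311+G(d,p)//B3LYP-D3(BJ)/def2-SVP in the gas phase.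

B: Back to the barrier. How far does each single point stand from the level of the geometry?

A: In electronic energy in the gas phase, the change from B3LYP-D3(BJ)/def2-SVP to B3LYP/6-31G(d)//B3LYP-D3(BJ)/def2-SVP moves the barrier, counted from the reactant at its lowest located minimum, by 0.5 kcal/mol, which counts as about the same.

B: The next one?

A: In electronic energy in the gas phase, the change from B3LYP-D3(BJ)/def2-SVP to B3LYP-D3(BJ)/6-31G(d)//B3LYP-D3(BJ)/def2-SVP lowers the barrier, counted from the reactant at its lowest located minimum, by 1.9 kcal/mol.

B: And the remaining three, in the same order?

A: In electronic energy in the gas phase, the change from B3LYP-D3(BJ)/def2-SVP to PBE0-D3(BJ)/def2-TZVP//B3LYP-D3(BJ)/def2-SVP raises the barrier, counted from the reactant at its lowest located minimum, by 4.1 kcal/mol. Then, in electronic energy in the gas phase, the change from B3LYP-D3(BJ)/def2-SVP to ωB97M-V/def2-TZVP//B3LYP-D3(BJ)/def2-SVP raises the barrier, counted from the reactant at its lowest located minimum, by 3.5 kcal/mol. Finally, in electronic energy in the gas phase, the change from B3LYP-D3(BJ)/def2-SVP to ωB97X-D/6-311+G(d,p)//B3LYP-D3(BJ)/def2-SVP raises the barrier, counted from the reactant at its lowest located minimum, by 6.0 kcal/mol.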